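Start with what you can read off the drawing: `CC[C:4]#[N+:9][O-:8].CN(C)[C:2]#[C:6]C>>CC[c:4]1[n:9][o:8][c:2](N(C)C)[c:6]1C`. In the first partner, C4 carries an ethyl group and is joined by a triple bond to N9, which carries a positive charge and is bonded to O8, which carries a negative one. In the second partner, a triple bond joins C2 to C6; C2 carries a dimethylamino group and C6 carries a methyl group. The step drawn here, read from left to right, is a 1,3-dipolar cycloaddition of a nitrile oxide to an alkyne. Which bonds must form? C4-C6 forms and O8-C2 forms, so a ring of five atoms closes.

What would you expect from these groups before seeing any number? The forecaster reasoned that the lone pair on the amino nitrogen would push electron density onto C6. It reasoned that C4 would be the electrophilic site of the dipole. The forecaster judged that this match of partners would lower the barrier below that of an unactivated alkyne. And what of the step as a whole? The forecaster reasoned that two pi bonds would be traded for two new bonds and a stabilised ring. The forecaster expected the amino group to add to that gain by conjugation with the ring.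

Now to the calculation: unless something else is named, barriers are counted from the complex of the two partners and given in electronic energy, in the gas phase, at ωB97M-V/def2-TZVP//B3LYP-D3(BJ)/def2-SVP. How high is the step? The climb comes out as a barrier of 19.6 kcal/mol above the complex of the two partners, in electronic energy at ωB97M-V/def2-TZVP//B3LYP-D3(BJ)/def2-SVP in the gas phase. The blind forecast of 8.0 kcal/mol for the barrier in electronic energy above the complex of the two partners at ωB97M-V/def2-TZVP//B3LYP-D3(BJ)/def2-SVP in the gas phase turned out 11.6 kcal/mol too low.

What happens when you leave the bare electronic energy behind? With zero-point energy, the step shows a barrier of 19.7 kcal/mol above the complex of the two partners, in electronic energy with zero-point energy at ωB97M-V/def2-TZVP//B3LYP-D3(BJ)/def2-SVP in the gas phase. Enthalpy comes next, with a barrier of 18.5 kcal/mol above the complex of the two partners, in enthalpy at ωB97M-V/def2-TZVP//B3LYP-D3(BJ)/def2-SVP in the gas phase. Then you reach free energy, with a barrier of 22.4 kcal/mol above the complex of the two partners, in free energy (harmonic, 1 atm) at ωB97M-V/def2-TZVP//B3LYP-D3(BJ)/def2-SVP in the gas phase. Treat the low modes after Grimme and you find a barrier of 21.4 kcal/mol above the complex of the two partners, in free energy (low modes after Grimme, 1 atm) at ωB97M-V/def2-TZVP//B3LYP-D3(BJ)/def2-SVP in the gas phase.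

What is left to choose? The standard state is the reference concentration or pressure to which a free energy refers; for dissolved species it is a molar concentration, for gases a pressure. Take the harmonic treatment again and you have a barrier of 22.4 kcal/mol above the complex of the two partners, in free energy (harmonic, 1 M) at ωB97M-V/def2-TZVP//B3LYP-D3(BJ)/def2-SVP in the gas phase. Return to the low modes after Grimme and you arrive at a barrier of 21.4 kcal/mol above the complex of the two partners, in free energy (low modes after Grimme, 1 M) at ωB97M-V/def2-TZVP//B3LYP-D3(BJ)/def2-SVP in the gas phase.

Where does the step lead? The calculation gives a reaction energy that comes to -74.8 kcal/mol between the minima at the two ends of the path, in electronic energy at B3LYP-D3(BJ)/def2-SVP in the gas phase. Next stands a reaction energy that comes to -81.2 kcal/mol between the minima at the two ends of the path, in electronic energy at ωB97M-V/def2-TZVP//B3LYP-D3(BJ)/def2-SVP in the gas phase. For the energy of the whole step, the blind forecast of -68.0 kcal/mol for the reaction energy in electronic energy between the minima at the two ends of the path at ωB97M-V/def2-TZVP//B3LYP-D3(BJ)/def2-SVP in the gas phase turned out 13.2 kcal/mol too high.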